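The question is how high the barrier of the step `COC(OC)/[CH:9]=[CH:5]\[O:8][CH2:3][C:2]#[CH:1]>>COC(OC)[C@@H:9]([CH:1]=[C:2]=[CH2:3])[CH:5]=[O:8]` lies, how long the two changing bonds are at the transition state, and where on the path that transition state sits.

The forecaster's first thought on seeing the structures was that the six atoms C9, C5, O8, C3, C2 and C1 would reorganize in one cyclic array. The drawing gives the order of these atoms. O8 is bonded to C5 and to C3. C5 is double-bonded to C9, and C9 carries the carbon of the dimethyl acetal. C3 is a methylene group joined to C2, and C2 is triple-bonded to the terminal carbon C1. In the product C9 is bonded to C1, so the new carbon-carbon bond C9-C1 forms and the carbon-oxygen bond O8-C3 breaks. The other bonds of the array change as well: C5-O8 rises to a double bond and gives the aldehyde, C9-C5 drops to a single bond, C3-C2 rises to a double bond, and C2-C1 drops to a double bond. That leaves an allene running from C1 through C2 to C3, and the acetal stays on C9.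

The forecaster judged that the acetal group on C9 would be a saturated, weakly withdrawing carbon substituent with little electronic effect. It reasoned that the group should add some hindrance at the carbon that must approach C1. A barrier near that of the unsubstituted propargyl vinyl ether was expected, perhaps slightly above it. The forecaster thought that an allene would be a slightly less favourable product than an alkene, and that this should lift the barrier a little further. A single figure for the barrier was guessed from these points.

For the geometry the forecaster expected both changing bonds to be long and partial at the transition state. The carbon-oxygen bond O8-C3 should be well stretched but not gone, and the new bond C9-C1 should be still long. The forecaster inferred that the transition state should sit in the middle of the path and be clearly neither early nor late.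

The step drawn here, read from left to right, is a propargyl Claisen-type [3,3]-sigmatropic rearrangement to an allene.

The path runs in one stage. At the transition state the reacting atoms form a ring of six atoms. The saddle point has a single imaginary frequency of 519i cm-1. Of the stretching of the two forming and breaking bonds in the imaginary mode, O8-C3 makes up 62%.

Energies come next. The level is B3LYP-D3(BJ)/def2-SVP in the gas phase and the energies are given in free energy (low modes after Grimme, 1 M), unless something else is named; a barrier is counted from the minimum at the reactant end of the path. For the climb to the saddle point the calculation gives a barrier in free energy (low modes after Grimme, 1 M) above the minimum at the reactant end of the path at B3LYP-D3(BJ)/def2-SVP in the gas phase that comes to 25.2 kcal/mol. The blind forecast of 28.0 kcal/mol for the barrier in free energy (low modes after Grimme, 1 M) above the minimum at the reactant end of the path at B3LYP-D3(BJ)/def2-SVP in the gas phase lies 2.8 kcal/mol over the calculated value. The step as a whole carries a -24.9 kcal/mol reaction energy in free energy (low modes after Grimme, 1 M) between the minima at the two ends of the path at B3LYP-D3(BJ)/def2-SVP in the gas phase.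

Now the two changing bonds. In the optimised structure of the saddle point the forming bond appears as C9-C1 at 2.21 Å at the transition state. The forecast of 2.25 Å for C9-C1 is 0.04 Å longer than the calculated value and counts as a hit. The path ends with C9-C1 at 1.52 Å at the product end of the path. On the oxygen side the path starts with O8-C3 at 1.42 Å at the reactant end of the path. The saddle point has O8-C3 at 1.79 Å at the transition state. The forecast of 1.95 Å for O8-C3 is 0.16 Å longer than the calculated value.

The remaining question is the position of the transition state on the path, and it needs a measure of bonding. By bond order is meant the Wiberg bond order in the IAO basis, by charge the IAO charge. The two bonds that form and break stand at C9-C1 with a bond order of 0.32 at the transition state and O8-C3 with a bond order of 0.53. On the side of the former enol ether the saddle point has C5-O8 with a bond order of 1.34 and C9-C5 with a bond order of 1.49. On the side of the former alkyne it has C3-C2 with a bond order of 1.35 and C2-C1 with a bond order of 2.45.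

The charges go atom by atom. At the oxygen stands O8 with a charge of -0.32 e at the reactant end of the path, beside O8 with a charge of -0.39 e at the transition state. The methylene carbon has C3 with a charge of -0.05 e at the reactant end of the path, beside C3 with a charge of -0.12 e at the transition state. The two carbons that join have C9 with a charge of -0.22 e at the reactant end of the path, beside C9 with a charge of -0.18 e at the transition state, and C1 with a charge of -0.20 e at the reactant end of the path, beside C1 with a charge of -0.16 e at the transition state.

Progress along the path can be read from the bond orders: C9-C1 has made 32% of its change in bond order, and O8-C3 has made 44% of its change in bond order. The two forming and breaking bonds have made 38% of their change in bond order on average. The blind forecast that the transition state would be central does not hold: the transition state is early.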